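`CC[C:5]#[N+:1][N-:9][C:4](C)=[C:3](C)[CH3:8]`

The reactant carries an ethyl group on C5, which is triply bonded to N1; N1 bears a formal positive charge and is bonded to N9, which bears a formal negative charge. N9 is bonded to the vinyl carbon C4, which bears a methyl group and is doubly bonded to C3, and C3 bears two methyl groups, one of them C8, which holds H8. The reaction as drawn is `CC[C:5]#[N+:1][N-:9][C:4](C)=[C:3](C)[CH3:8]>>CC/[CH:5]=[N:1]/[N:9]=[C:4](/C)[C:3](C)=[CH2:8]`.

The step drawn here, read from left to right, is a [1,6] shift of hydrogen from a methyl group, cis to the dipole on the far carbon of the vinyl group, to the nitrile carbon of an N-vinyl nitrile imine, giving an azine. This shift is one of two rival steps of this nitrile imine, and this calculation does not show it to beat the other, ring closure to a 4H-pyrazole.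

The left side is the nitrile imine, a neutral molecule with two formal charges; the right side is the azine, with no formal charge on any atom. The H8-C5 bond is new on the product side, and the H8-C8 bond is gone. C5 bears the former H8 and the ethyl group in the azine, and C8 is a methylene end with two hydrogens. N1-C5 drops to a double bond. C4-N9 rises to a double bond, C3-C4 drops to a single bond, and C8-C3 rises to a double bond.

Each reaction energy is taken between the reactant and the product, each at its lowest located minimum; electronic energies in the gas phase are used throughout; the geometries come from B3LYP-D3(BJ)/def2-SVP and stay the same at both levels. This step's reaction energy reads -19.2 kcal/mol at B3LYP-D3(BJ)/def2-SVP and -27.3 kcal/mol at ωB97M-V/def2-TZVP: the reaction energy shifts by -8.1 kcal/mol. Among the 99 steps counted for this class, the shift has a median of -7.2 kcal/mol, eight of ten from -8.6 kcal/mol to -5.9 kcal/mol; this step, one of those counted, lies inside that span. For a further step in this class, take 7.2 kcal/mol off the value at B3LYP-D3(BJ)/def2-SVP, and the result estimates that step's reaction energy at ωB97M-V/def2-TZVP, give or take 1.4 kcal/mol, as far as that span reaches from the median; the margin is on the shift between the two levels alone, not on how accurate either level is. For this step the rule yields -19.2 kcal/mol less 7.2 kcal/mol, that is -26.4 kcal/mol; the value computed at ωB97M-V/def2-TZVP is -27.3 kcal/mol; the difference, 0.9 kcal/mol, is inside the margin; the rule aside, 8.1 kcal/mol separates the value at B3LYP-D3(BJ)/def2-SVP from the value at ωB97M-V/def2-TZVP.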